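`O=[S@@:1]1[CH2:4][CH:3]=[CH:8][C@H:2](C(F)F)[O:6]1>>O=[S:1]=[O:6].FC(F)/[CH:2]=[CH:8]/[CH:3]=[CH2:4]`

`O=[N+]([O-])c1cccc([C@H:2]2[CH:8]=[CH:3][CH2:4][S@@:1](=O)[O:6]2)c1>>O=[N+]([O-])c1cccc(/[CH:2]=[CH:8]/[CH:3]=[CH2:4])c1.O=[S:1]=[O:6]`

The two reactions drawn here belong to one class: read from left to right, each is a retro-hetero-Diels-Alder loss of sulfur dioxide from a sultine to a diene.

The single change between the two structures stands on C2: the difluoromethyl member bears a difluoromethyl group there, a carbon with two fluorine atoms and one hydrogen, and the 3-nitrophenyl member bears a benzene ring with a nitro group meta to the ring carbon attached to C2. The rest of each reactant is the same six-membered ring, made up of S1, C4, C3, C8, C2 and O6. S1 carries an exocyclic oxygen and is bonded to the methylene carbon C4 and to the ring oxygen O6; O6 is bonded to C2; C3 and C8 are joined by the ring's one carbon-carbon double bond. In both members two ring bonds break, C4-S1 and C2-O6, and no bond forms between atoms that were apart. The remaining ring bonds change their order in the same step: C3-C8 drops to a single bond, while C4-C3, C8-C2 and O6-S1 each rise to a double bond. The varied group stands directly on C2, one of the two carbons whose bond to a heteroatom breaks. Each reaction gives two products: sulfur dioxide, built from S1, O6 and the exocyclic oxygen, and a diene of C2, C8, C3 and C4, with C4 as its methylene end and the varied group on C2 at the other end.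

Both members' barriers are counted from the reactant at its lowest located minimum; the kind of energy and the medium stay the same throughout: electronic energy, in the gas phase; at 1.0 kcal/mol or less a gap counts as too close to call; both levels are asked on one set of geometries, optimised at B3LYP-D3(BJ)/def2-SVP.

The difluoromethyl member's barrier stands at 22.8 kcal/mol and the 3-nitrophenyl member's at 17.2 kcal/mol at B3LYP-D3(BJ)/def2-SVP: the two lie 5.6 kcal/mol apart, and the 3-nitrophenyl member has the lower barrier.

At B3LYP-D3(BJ)/def2-TZVP the barrier is 17.4 kcal/mol for the difluoromethyl member and 11.9 kcal/mol for the 3-nitrophenyl member: the two lie 5.5 kcal/mol apart, and the 3-nitrophenyl member has the lower barrier.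

The barriers move by -5.4 kcal/mol for the difluoromethyl member and by -5.3 kcal/mol for the 3-nitrophenyl member between B3LYP-D3(BJ)/def2-SVP and B3LYP-D3(BJ)/def2-TZVP: the gap (the 3-nitrophenyl member's barrier less the difluoromethyl member's) goes from -5.6 kcal/mol to -5.5 kcal/mol and so moves by 0.1 kcal/mol.

With 240 pairs of 221 reactions of this class counted, the same change of level moves a barrier by 4.4 kcal/mol in the median and a pair's gap by 0.3 kcal/mol, sizes without sign; eight of ten gaps move by 1.0 kcal/mol or less; of the 117 pairs whose gap is called at B3LYP-D3(BJ)/def2-SVP, the order is kept at B3LYP-D3(BJ)/def2-TZVP by 105, turned round by none and too close to call for 12; this pair is among those counted.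

Where a further pair of the class comes in, carry the gap over from B3LYP-D3(BJ)/def2-SVP to B3LYP-D3(BJ)/def2-TZVP unchanged and allow 1.0 kcal/mol, which covers eight cases of ten; a single barrier is another matter: its median move, 4.4 kcal/mol, is at least twice the gap's, 0.3 kcal/mol; these numbers are on the change of level alone, not on how true either level is.

Worked on this pair: a move of 0.1 kcal/mol, within the 1.0 kcal/mol that eight of ten keep; the order of the two holds, with the 3-nitrophenyl member the lower at B3LYP-D3(BJ)/def2-SVP as at B3LYP-D3(BJ)/def2-TZVP.

How often such an estimate holds was counted on some computed cases of the class; for further cases it may hold less often.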